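Start with what the drawing shows. The reactant `CC(=O)O[c:2]1[cH:11]cc[c:4]([O:3][CH2:7][CH:9]=[CH2:6])[cH:8]1` is a benzene ring carrying two oxygen substituents. An allyl ether hangs on C4 through O3, and an acetate ester sits on C2. Between these two ring carbons lies C8, which carries only a hydrogen. The allyl chain runs from O3 to the methylene C7, then to C9, then to the terminal carbon C6.

The product `CC(=O)O[C:2]1=[CH:11]C=C[C:4](=[O:3])[C@H:8]1[CH2:6][CH:9]=[CH2:7]` has the allyl group on C8, now attached through C6. So C8-C6 forms and O3-C7 breaks. Around them the drawn bonds shift: C4-O3 rises to a double bond, C7-C9 rises to a double bond, and C9-C6 drops to a single bond. In the ring, C8-C4 and C2-C8 are drawn as single bonds in the product, and C8 becomes a stereocentre next to the ester-bearing C2. Six of the labelled atoms, O3, C7, C9, C6, C8 and C4, close a ring at the transition state, and on this path that ring is a boat.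

What would one expect from the structures alone? The forecaster pictured a pericyclic shift through one cyclic transition state, so the path should run without an intermediate. The forecaster reasoned that the ring gives up its benzene character in this step, so the step should cost energy and the transition state should sit toward the product side. On the sequence, the forecaster argued that the allyl fragment and the oxygen could both be stabilised while the new carbon-carbon bond was still long, so the ether bond should give way ahead of it. For the height, the forecaster thought that a boat would overlap worse than a chair, and that the ester next to C8 would add something on top.

Now to the computed path. Two conventions go ahead of it: bond orders are Wiberg bond orders in the IAO basis, and energies are given in electronic energy at B3LYP-D3(BJ)/def2-SVP in the gas phase, unless something else is named, and a barrier is counted from the minimum at the reactant end of the path.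

The place to look is the middle of the stretch, where both O3-C7 and C8-C6 are stretched contacts: 50% into the stretch of the path in which the bonds change, the electronic energy at B3LYP-D3(BJ)/def2-SVP in the gas phase stands at 36.6 kcal/mol above the minimum at the reactant end of the path; C8-C6 is 2.31 Å long (bond order 0.30), O3-C7 is 2.18 Å long (0.28). Where is the top of the profile? The transition state lies at 53% of the stretch of the path in which the bonds change. On its position: the blind forecast that the transition state would be late does not hold: judged by how far the bond changes have come, the transition state is central.

Which of the two bonds is further changed there? O3-C7 is further along than C8-C6 at the transition state. The midpoints of the two changes say where each happens: O3-C7 is half changed at 35% of the stretch of the path in which the bonds change, and C8-C6 is half changed at 64% of that stretch. The blind forecast that O3-C7 would change before C8-C6 along the path holds: along the path O3-C7 changes before C8-C6.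

Next, look at the product end, at the attachment of the allyl group to C8 and its distance from O3: 96% into the stretch of the path in which the bonds change, the electronic energy at B3LYP-D3(BJ)/def2-SVP in the gas phase stands at 22.7 kcal/mol above the minimum at the reactant end of the path; C8-C6 is 1.66 Å long (bond order 0.87), O3-C7 is 2.57 Å long (0.02). As to the shape of the profile, the blind forecast that the path would run in one stage holds: the path runs in one stage.

That leaves the height of the climb. The path itself has a 36.7 kcal/mol barrier in electronic energy above the minimum at the reactant end of the path at B3LYP-D3(BJ)/def2-SVP in the gas phase. On the same geometries the second method returns a 43.5 kcal/mol barrier in electronic energy above the minimum at the reactant end of the path at ωB97M-V/def2-TZVP//B3LYP-D3(BJ)/def2-SVP in the gas phase. Regarding the height, the blind forecast of 37.0 kcal/mol for the barrier in electronic energy above the minimum at the reactant end of the path at B3LYP-D3(BJ)/def2-SVP in the gas phase lies 0.3 kcal/mol over the calculated value and counts as a hit.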